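Start with what sits on the reacting atoms as drawn: `Clc1cccc([C:6]#[N+:3][CH-:8][C:5]2=[C:10]([CH3:1])CCC2)c1>>Clc1cccc(/[CH:6]=[N:3]/[CH:8]=[C:5]2/CCC[C:10]2=[CH2:1])c1`. The step drawn here, read from left to right, is a [1,6] shift of hydrogen from a methyl group, cis to the dipole on the far carbon of the vinyl group, to the nitrile carbon of a C-vinyl nitrile ylide, giving a 2-azatriene.

Which groups do you see on the left? C6 carries a meta-chlorophenyl ring and is triply bonded to N3, which bears a formal positive charge. N3 is singly bonded to C8, a carbon with one hydrogen and a formal negative charge. C8 is attached to C5, a member of a five-membered ring, and C5 is doubly bonded to its ring neighbour C10. Three methylene groups close the ring from C10 back to C5. What does C10 carry? It carries the methyl group C1, and one of the three hydrogens there is named H1.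

Now walk the chain: C1, C10, C5, C8, N3, C6, six atoms in a row, with H1 at one end and the nitrile carbon at the other. Which bonds change? H1-C1 breaks and H1-C6 forms, in the same step. What happens to the double bond of the ring? C1-C10 rises to a double bond, C10-C5 drops to a single bond, and C5-C8 rises to a double bond. The carbon-nitrogen triple bond on the left is a double bond on the right.

What is new in the product? C6 bears the former H1, C1 is a methylene end with two hydrogens, and the formal charges are gone.

The two barriers told here count from the reactant at its lowest located minimum; in this class one molecule passes through the saddle point; all at B3LYP-D3(BJ)/def2-SVP in the gas phase, the geometries and harmonic frequencies too. Zero-point energy is what a molecule's vibrations keep at absolute zero; a barrier takes in its change from starting point to saddle point. This step's barrier is 14.3 kcal/mol in electronic energy and 12.1 kcal/mol with zero-point energy: a correction of -2.2 kcal/mol. The corrections of 166 counted steps of the class have a median of -2.2 kcal/mol; four fifths lie from -2.5 kcal/mol to -2.0 kcal/mol; the step told here lies inside that range. The rule to carry over: electronic barrier less 2.2 kcal/mol gives the barrier with zero-point energy, within 0.3 kcal/mol for at least four in five counted steps. Here: 14.3 kcal/mol less 2.2 kcal/mol leaves 12.1 kcal/mol, against 12.1 kcal/mol computed: 0.0 kcal/mol apart, inside the margin.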